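`COC(=O)C[N:6]=[N+:5]=[N-:9].CO[C:7](C)=[CH2:1]`

The ring of atoms in which the bonds change has five members, N6, N5, N9, C1 and C7, in the reaction `COC(=O)C[N:6]=[N+:5]=[N-:9].CO[C:7](C)=[CH2:1]>>COC(=O)C[N:6]1[N:5]=[N:9][CH2:1][C@@:7]1(C)OC`. One reactant is methyl azidoacetate, an organic azide. Its chain of three nitrogens runs from N6 through N5, which carries the formal positive charge, to N9, which carries the formal negative charge. N6 is bonded to a methylene carbon, and that carbon bears the methyl ester group. The other reactant is an alkene: C1 is its terminal methylene carbon, and C7, at the other end of the double bond, bears a methyl group and a methoxy group. Two bonds form: N6-C7 joins the substituted nitrogen to the substituted alkene carbon, and N9-C1 joins the terminal nitrogen to the methylene end. In the same step, C7-C1 drops to a single bond and N6-N5 drops to a single bond. The product is a neutral five-membered ring of three nitrogens and two carbons, in which C7 is a saturated carbon bonded to N6 and C1 and C1 is a ring methylene bonded to N9.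

This reaction's class has a card (a summary in numbers, counted over reactions of one class), which rests on 31 reactions of our own computing; each is, as drawn, a 1,3-dipolar cycloaddition of an azide to an alkene; these reactions all pair an azide with 1,1-dicyanoethene or a 1,1-disubstituted alkene; where a reaction has more than one path, the card counts the one that bonds the substituted carbon of the alkene to the substituted nitrogen of the azide. At ωB97M-V/def2-TZVP//B3LYP-D3(BJ)/def2-SVP in the gas phase, all energies are electronic; a barrier counts from the separated molecules. Eight of ten barriers of the card lie between 16.0 kcal/mol and 20.4 kcal/mol; the median is 17.8 kcal/mol. As an estimate for a member left out, the median of the others has a mean absolute error of 1.3 kcal/mol; for 77% of the members it lies within two kcal/mol. For this reaction the estimate, the median of the other members, is 17.7 kcal/mol. Computed for this reaction itself, the barrier is 19.4 kcal/mol. This barrier lies inside the span in which eight of ten of the card's barriers lie. The estimate came out 1.7 kcal/mol too low, a miss larger than the card's mean error of 1.3 kcal/mol. At the saddle point, for N6-C7 eight of ten of the card's reactions have 2.17 Å to 2.32 Å, the card estimates 2.20 Å, and the calculation gives 2.30 Å; for N9-C1 eight of ten of the card's reactions have 1.88 Å to 2.10 Å, the card estimates 2.02 Å, and the calculation gives 2.05 Å. Of the two forming bonds, estimate and calculation have the same one as the longer: N6-C7.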